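The forecaster's first thought on seeing the structures: this should be a cycloaddition in which a three-atom unit adds across a double bond. I start from the same drawings. To fix names, partner A is `C[N-:3][N+:2]#[C:6]C(F)(F)F`, which bears N2, N3 and C6, and partner B is `[CH2:4]=[C:7](C)CC`, which bears C4 and C7. C6 carries the trifluoromethyl group. N3 carries a methyl group. C7 carries a methyl and an ethyl group, and C4 is a methylene end. The product is a five-membered ring. C6-C7 forms. N3-C4 forms. That is what the drawings give me.

Now the forecaster's reasoning, step by step. The forecaster reasoned that the trifluoromethyl group would pull electron density out of its partner and make C6 the electrophilic end. It reasoned that C6 would then look for the carbon richest in electron density. The forecaster thought that this density would lie mostly on C4. To the forecaster, the pairing asked about here, C6 with C7 and N3 with C4, should therefore be the electronically less natural one. The forecaster argued that building a quaternary carbon at C7 should cost something as well. Both effects were expected to push the barrier up. Against that, the forecaster judged that the three-atom partner should be high in energy and that the reaction should release a lot of energy, so the barrier was expected to stay moderate.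

On geometry, the forecaster reasoned that the electronic mismatch and the pressure at C7 should leave the two forming bonds not very different in length. It expected C6-C7 to be the longer of the two. With a large driving force and long forming bonds, the transition state was expected to lie early on the way to the ring.

I turn to the calculation, geometry before energy. I take the carbon-carbon contact and commit to it. The optimised saddle point has C6-C7 measuring 2.36 Å at the transition state. The forecast of 2.30 Å for C6-C7 is 0.06 Å shorter than the calculated value and counts as a hit. Next, the contact to nitrogen. The same structure shows N3-C4 measuring 2.42 Å. For this second distance, the forecast of 2.22 Å for N3-C4 is 0.20 Å shorter than the calculated value. The guess that C6-C7 would be the longer of the two forming bonds does not hold: it is slightly the shorter.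

How far have the bonds come? One convention is needed here: by bond order is meant the Wiberg bond order in the IAO basis, by charge the IAO charge, at B3LYP-D3(BJ)/def2-SVP. With that settled, C6-C7 stands at 24% of its change in bond order at the transition state, and N3-C4 stands at 22% of its change in bond order. I also note that the path has a single stage. On where the saddle point lies along the path, the blind forecast that the transition state would be early holds: this is an early transition state.

Only the height is left. The convention for energies: the level is ωB97M-V/def2-TZVP//B3LYP-D3(BJ)/def2-SVP in the gas phase and the energies are given in electronic energy, unless something else is named; a barrier is counted from the separated molecules. The climb to the saddle point comes out as a barrier of 9.2 kcal/mol in electronic energy above the separated molecules at ωB97M-V/def2-TZVP//B3LYP-D3(BJ)/def2-SVP in the gas phase. As to that height, the blind forecast of 18.5 kcal/mol for the barrier in electronic energy above the separated molecules at ωB97M-V/def2-TZVP//B3LYP-D3(BJ)/def2-SVP in the gas phase lies 9.3 kcal/mol over the calculated value.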